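Student: Starting from `C1CC1[N+:7](=[CH2:3])[O-:1].C/[CH:9]=[CH:2]/[N+](=O)[O-]>>C[C@H:9]1[O:1][N:7](C2CC2)[CH2:3][C@@H:2]1[N+](=O)[O-]`, how high is the climb from left to right, and what does the top of that climb look like?

Tutor: Let us go through it slowly, beginning with somebody who had only the structures to look at. The forecaster's first thought on seeing them was that the nitro group should draw electron density away from the alkene and make C2 its electrophilic site, but that choice of carbon was mistaken, since a nitro group makes the far carbon, C9, the electrophilic one.

Before we follow that thought, let us name what is on the page. As drawn, from left to right, this step is a 1,3-dipolar cycloaddition of a nitrone to an alkene. Partner A is `[CH2:3]=[N+:7]([O-:1])C1CC1`, which bears O1, C3 and N7, and partner B is `C/[CH:9]=[CH:2]/[N+](=O)[O-]`, which bears C2 and C9. In partner A, N7 carries the formal positive charge and bears the cyclopropyl group, C3 is the methylene end, and O1 carries the formal negative charge. In partner B, C2 bears the nitro group and C9 bears the methyl group, and these two carbons share the double bond. Two bonds form, C3-C2 and O1-C9, and the product is a five-membered ring. C3-N7 and C2-C9 each drop to a single bond.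

Now back to the forecaster. It mistook C3 for the nucleophilic end, which in a nitrone is the oxygen, and so reasoned that C3 should attack C2, while O1 should close onto C9. To the forecaster the pairing looked strongly polarized, so charge should be pushed from the nitrone onto the nitro group as C3 approaches C2. The forecaster concluded that the transition state should be markedly asynchronous, with C3-C2 considerably ahead of O1-C9. For the lengths, the forecaster expected C3-C2 to be moderately formed and O1-C9 to be longer and lagging. The forecaster expected the climb to be easy, since the unsubstituted methylene end of the nitrone should keep the cost small. From this the forecaster guessed a single figure for the barrier. It assumed an exothermic reaction, and it concluded that the transition state should be early.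

Now we can turn to the calculation. The setting, unless another is named: electronic energy, ωB97M-V/def2-TZVP//B3LYP-D3(BJ)/def2-SVP, the gas phase, with a barrier measured from the separated molecules. This step's numbers are for its exo transition state, which lies above the endo one. Let us begin with the frontier orbitals of the two partners, the occupied ones and then the empty ones. The occupied levels are the HOMO of partner A at -6.1 eV at B3LYP-D3(BJ)/def2-SVP and the HOMO of partner B at -8.0 eV at B3LYP-D3(BJ)/def2-SVP. The empty levels are the LUMO of partner A at -0.8 eV at B3LYP-D3(BJ)/def2-SVP and the LUMO of partner B at -2.4 eV at B3LYP-D3(BJ)/def2-SVP. The gap from the HOMO of partner A to the LUMO of partner B at B3LYP-D3(BJ)/def2-SVP, 3.7 eV, is smaller than the gap from the HOMO of partner B to the LUMO of partner A at B3LYP-D3(BJ)/def2-SVP, 7.2 eV.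

Next comes the cost of the climb. It helps to split that cost into what each molecule spends on distorting itself and what the two win back from their contact. The 16.9 kcal/mol of electronic energy to distort partner A, the 13.1 kcal/mol of electronic energy to distort partner B and the electronic interaction energy of -24.7 kcal/mol between them add up to the barrier of 5.3 kcal/mol in electronic energy above the separated molecules at B3LYP-D3(BJ)/def2-SVP in the gas phase. The electronic distortion energy of partner A at B3LYP-D3(BJ)/def2-SVP in the gas phase, 16.9 kcal/mol, is larger than that of partner B, 13.1 kcal/mol.

Now for the height you asked about. The calculation gives a 9.6 kcal/mol barrier in electronic energy above the separated molecules at ωB97M-V/def2-TZVP//B3LYP-D3(BJ)/def2-SVP in the gas phase. The blind forecast of 12.0 kcal/mol for the barrier in electronic energy above the separated molecules at ωB97M-V/def2-TZVP//B3LYP-D3(BJ)/def2-SVP in the gas phase turned out 2.4 kcal/mol too high. The step as a whole has a -36.7 kcal/mol reaction energy in electronic energy between the separate, relaxed molecules of the two sides at ωB97M-V/def2-TZVP//B3LYP-D3(BJ)/def2-SVP in the gas phase.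

Then the geometry, starting with the new carbon-carbon bond. Its finished length is our yardstick, and the path closes with C3-C2 at 1.55 Å at the product end of the path. The optimised structure has C3-C2 at 2.27 Å at the transition state. The forecast of 2.15 Å for C3-C2 turned out 0.12 Å too short, which counts as a hit.

Now take the new bond to oxygen, measured the same way. The calculation ends the path with O1-C9 at 1.44 Å at the product end of the path. The same optimised structure has O1-C9 at 1.93 Å at the transition state. The forecast of 2.45 Å for O1-C9 turned out 0.52 Å too long.

Last comes the look of the transition state. Along the path the bonds change in one stage. The bond orders are of Wiberg's kind, in the IAO basis and the charges are IAO charges, at B3LYP-D3(BJ)/def2-SVP. How far have the bonds come at that point? The forming bonds show a bond order of 0.33 for C3-C2 at the transition state and a bond order of 0.45 for O1-C9. Among the bonds present from the start, the optimised structure has a bond order of 1.43 for C3-N7, a bond order of 1.37 for C2-C9 and a bond order of 1.16 for N7-O1. C3-C2 has covered 34% of the way to its product bond order, and O1-C9 has covered 48% of the way to its product bond order. The forecast that C3-C2 would be considerably ahead does not hold: it is O1-C9 that leads. The two forming bonds have made 41% of their change in bond order on average. The blind forecast that the transition state would be early does not hold: the saddle point is central.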